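In the pentafluorophenyl member, `C[C:4]([CH3:2])=[C:8](C)[C:9](c1c(F)c(F)c(F)c(F)c1F)=[O:6]`, the carbonyl carbon C9 carries O6 and the aryl ring, C8 carries a methyl group, and C4 carries two methyl groups, one of which is C2. The step is drawn as `C[C:4]([CH3:2])=[C:8](C)[C:9](c1c(F)c(F)c(F)c(F)c1F)=[O:6]>>C[C:4](=[CH2:2])/[C:8](C)=[C:9](/c1c(F)c(F)c(F)c(F)c1F)[OH:6]`. H2 moves from C2 to O6: H2-C2 breaks and H2-O6 forms. In the drawing, C2-C4 and C8-C9 rise to double bonds, while C4-C8 and C9-O6 drop to single bonds. The second member, `C[C:4]([CH3:2])=[C:8](C)[C:9](=[O:6])c1ccc(C#N)cc1`, has the same chain and carries a 4-cyanophenyl ring on C9 in place of the pentafluorophenyl ring. The one change thus sits on C9, the atom next to O6.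

From the structures one would expect the aryl ring to feel the loss of the carbonyl at C9. The forecaster reasoned that the flat 4-cyanophenyl ring would be conjugated with the carbonyl in the reactant and would give up part of that stabilization on the way to the transition state. The forecaster expected the pentafluorophenyl ring to stand twisted out of the carbonyl plane through its ortho fluorines and to have less to lose. The forecaster concluded that the pentafluorophenyl member should have the lower barrier. It thought that the distance between the ring and the reacting atoms would limit the gap, a mistaken premise, since the ring is bonded directly to C9, itself a reacting atom.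

The level is ωB97M-V/def2-TZVP//B3LYP-D3(BJ)/def2-SVP in the gas phase, the energies are given in electronic energy and a barrier is counted from the reactant at its lowest located minimum, unless something else is named. On the direction of the effect, the blind forecast that the pentafluorophenyl member would have the lower barrier holds: the barrier in electronic energy above the reactant at its lowest located minimum at ωB97M-V/def2-TZVP//B3LYP-D3(BJ)/def2-SVP in the gas phase for the 4-cyanophenyl member, 31.5 kcal/mol, is higher than that for the pentafluorophenyl member, 29.0 kcal/mol. The blind forecast of 1.5 kcal/mol for the gap by which the pentafluorophenyl member would lie below the other, both barriers taken in electronic energy above the reactant at its lowest located minimum at ωB97M-V/def2-TZVP//B3LYP-D3(BJ)/def2-SVP in the gas phase, came out 1.0 kcal/mol too small, which counts as a hit. In the calculation, the barrier in electronic energy above the reactant at its lowest located minimum at ωB97M-V/def2-TZVP//B3LYP-D3(BJ)/def2-SVP in the gas phase of the pentafluorophenyl member lies 2.5 kcal/mol below that of the 4-cyanophenyl member.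

The transition states come next. By bond order is meant the Wiberg bond order in the IAO basis, by charge the IAO charge, at B3LYP-D3(BJ)/def2-SVP. The change stands beside O6. The bond to ask about is H2-O6, and then H2-C2. At the transition state of the pentafluorophenyl member, H2-C2 and H2-O6 are about equally far along, and H2-C2 and H2-O6 are about equally far along at the transition state of the 4-cyanophenyl member. The two members are about the same in the share of its change in bond order that H2-O6 has made, the share of its change in bond order that H2-C2 has made, the charge on H2, the charge on C2 and the charge on O6, all at the transition state. Along the path, the transition state is central in both members.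

The pentafluorophenyl product is drawn as `[CH2:2]=[C:4](C)/[C:8](C)=[C:9](\[OH:6])c1c(F)c(F)c(F)c(F)c1F`, an enol with O6 on C9 and a terminal methylene at C2. For the end of the step in the two members, the reaction energy in electronic energy between the reactant and the product, each at its lowest located minimum at ωB97M-V/def2-TZVP//B3LYP-D3(BJ)/def2-SVP in the gas phase for the 4-cyanophenyl member, 10.0 kcal/mol, is higher than that for the pentafluorophenyl member, 7.5 kcal/mol. For the two barriers on the level of the geometries, the barrier in electronic energy above the reactant at its lowest located minimum at B3LYP-D3(BJ)/def2-SVP in the gas phase for the pentafluorophenyl member, 26.0 kcal/mol, is lower than that for the 4-cyanophenyl member, 27.6 kcal/mol.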